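Which bonds change in `O=[C:4]=[CH:5]/[CH:2]=[C:8](/c1cccnc1)[CH:6]=[CH2:9]>>O=[C:4]1[CH2:9][CH:6]=[C:8](c2cccnc2)[CH:2]=[CH:5]1`, and what barrier does this step have? C4-C9 has to be made, C4-C5, C2-C8 and C6-C9 each drop to a single bond, and C5-C2 and C8-C6 each rise to a double bond. The step drawn here, read from left to right, is a six-electron ring closure of a dienylketene to a cyclohexa-2,4-dienone. In the reactant `[CH2:9]=[CH:6]/[C:8](=[CH:2]\[CH:5]=[C:4]=O)c1cccnc1`, the open chain runs C4, C5, C2, C8, C6, C9. C4 is the ketene carbon, doubly bonded to oxygen and to C5, and it bears no hydrogen. C5 and C2 each bear one hydrogen. C8 carries a pyridine ring, joined through the ring carbon meta to the nitrogen, and also the vinyl group made up of C6 and C9, in which C9 is a methylene end. The double bond C2-C8 is drawn with C5 and C6 on the same side. In the product `O=[C:4]1[CH:5]=[CH:2][C:8](c2cccnc2)=[CH:6][CH2:9]1`, the new C4-C9 bond closes a six-membered carbocycle: C4 is now a ring ketone carbon bonded to oxygen, C5 and C9, and C9 is a ring methylene group between C4 and C6. Counted from the minimum at the reactant end of the path: electronic energies, gas phase, geometries from B3LYP-D3(BJ)/def2-SVP throughout. 6.9 kcal/mol at B3LYP-D3(BJ)/def2-SVP, 7.9 kcal/mol at B3LYP-D3(BJ)/def2-TZVP: this step's barrier moves by +1.0 kcal/mol between the two. Its class, 62 steps computed alike, has a median of +1.0 kcal/mol for that change, with eight of ten from +0.8 kcal/mol to +1.2 kcal/mol: this step lies inside that span. For a next step computed alike expect the barrier at B3LYP-D3(BJ)/def2-TZVP within 0.2 kcal/mol of its barrier at B3LYP-D3(BJ)/def2-SVP plus the class's median: in the class itself that held for eight of ten or more of the steps. With nothing added this step's barriers at B3LYP-D3(BJ)/def2-SVP and at B3LYP-D3(BJ)/def2-TZVP lie 1.0 kcal/mol apart; the class's median added gives a sum of 7.9 kcal/mol, 0.0 kcal/mol away: within the allowance. The 62 steps counted include this step.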